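What do the drawn structures say before any energy is named? In the reactant `CC(=O)[C@H:6]([CH:4]=[CH2:8])[O:3][C:9](N(C)C)=[CH2:2]`, C6 carries an acetyl group, a vinyl group made of C4 and C8, and the oxygen O3. O3 is bonded to C9, and C9 bears a dimethylamino group and the terminal methylene C2. In the product `CC(=O)/[CH:6]=[CH:4]\[CH2:8][CH2:2][C:9](N(C)C)=[O:3]`, the acetyl group still sits on C6 and the dimethylamino group still sits on C9.

Which bonds have to change? C2-C8 forms and O3-C6 breaks. C9-O3 rises to a double bond, and so C9 ends as the carbon of an amide. C6-C4 rises to a double bond next to the acetyl group. C2-C9 drops to a single bond, and C4-C8 drops to a single bond. At the transition state the reacting atoms form a ring of six atoms, a chair, with the carbonyl of the acetyl group s-cis to the forming C6-C4 double bond.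

How high is the saddle point, and in which kind of energy, counted from where? A convention has to stand before any answer: barriers are counted from the reactant at its lowest located minimum; unless something else is named they are given in electronic energy, in the gas phase, at ωB97M-V/def2-TZVP//B3LYP-D3(BJ)/def2-SVP. On that footing the calculation finds a barrier of 27.1 kcal/mol in electronic energy above the reactant at its lowest located minimum at ωB97M-V/def2-TZVP//B3LYP-D3(BJ)/def2-SVP in the gas phase.

What does the zero-point energy do to it? With it included, the step has a barrier of 26.3 kcal/mol in electronic energy with zero-point energy above the reactant at its lowest located minimum at ωB97M-V/def2-TZVP//B3LYP-D3(BJ)/def2-SVP in the gas phase. And the thermal terms? The next kind of energy yields a barrier of 25.8 kcal/mol in enthalpy above the reactant at its lowest located minimum at ωB97M-V/def2-TZVP//B3LYP-D3(BJ)/def2-SVP in the gas phase. What comes once entropy enters? Computed with every vibration treated as harmonic, the result is a barrier of 28.2 kcal/mol in free energy (harmonic, 1 atm) above the reactant at its lowest located minimum at ωB97M-V/def2-TZVP//B3LYP-D3(BJ)/def2-SVP in the gas phase. Does the standard state matter for a step with one reactant and one product? The same saddle point shows a barrier of 28.2 kcal/mol in free energy (harmonic, 1 M) above the reactant at its lowest located minimum at ωB97M-V/def2-TZVP//B3LYP-D3(BJ)/def2-SVP in the gas phase.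

How are the softest vibrations to be handled? In the treatment after Grimme, the entropy of each vibration is placed between that of a harmonic oscillator and that of a free rotor, closer to the rotor the softer the vibration is, while zero-point energy and enthalpy stay harmonic. Handled in this way, the step has a barrier of 27.2 kcal/mol in free energy (low modes after Grimme, 1 atm) above the reactant at its lowest located minimum at ωB97M-V/def2-TZVP//B3LYP-D3(BJ)/def2-SVP in the gas phase.

What do other levels give on the same geometries? Set side by side, the barrier in electronic energy above the reactant at its lowest located minimum in the gas phase, always with the saddle point and the minima on both sides as optimised at B3LYP-D3(BJ)/def2-SVP, comes to 19.2 kcal/mol at B3LYP-D3(BJ)/def2-SVP, 19.8 kcal/mol at B3LYP-D3(BJ)/def2-TZVP, 26.8 kcal/mol at M06-2X/6-311+G(d,p), 22.3 kcal/mol at PBE0-D3(BJ)/def2-SVP and 27.1 kcal/mol at ωB97M-V/def2-TZVP. How does each stand against the level of the geometry itself? For the change of basis set alone, in electronic energy in the gas phase, the change from B3LYP-D3(BJ)/def2-SVP to B3LYP-D3(BJ)/def2-TZVP//B3LYP-D3(BJ)/def2-SVP moves the barrier, counted from the reactant at its lowest located minimum, by 0.6 kcal/mol, which counts as about the same. For a second functional, in electronic energy in the gas phase, the change from B3LYP-D3(BJ)/def2-SVP to PBE0-D3(BJ)/def2-SVP//B3LYP-D3(BJ)/def2-SVP raises the barrier, counted from the reactant at its lowest located minimum, by 3.1 kcal/mol. For a third, in electronic energy in the gas phase, the change from B3LYP-D3(BJ)/def2-SVP to M06-2X/6-311+G(d,p)//B3LYP-D3(BJ)/def2-SVP raises the barrier, counted from the reactant at its lowest located minimum, by 7.6 kcal/mol.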